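`CC(=O)/[CH:8]=[N+:1](\C)[CH2-:2].FC(F)(F)[C:9]#[CH:6]>>CC(=O)[C@@H:8]1[N:1](C)[CH2:2][CH:6]=[C:9]1C(F)(F)F`

`C/[N+:1]([CH2-:2])=[CH:8]\[C:5](C)=O.c1ccc([C:9]#[CH:6])nc1>>C[N:1]1[CH2:2][CH:6]=[C:9](c2ccccn2)[C@@H:8]1[C:5](C)=O`

The pair shown is made of two reactions of a single class: from left to right as drawn, a 1,3-dipolar cycloaddition of an azomethine ylide to an alkyne each time.

Both members start from one and the same azomethine ylide. Its C2 is a methylene end with a formal negative charge, its N1 carries a methyl group and a formal positive charge, and its C8 is double-bonded to that nitrogen and carries an acetyl group. The partner on the left-hand side is a terminal alkyne, with a hydrogen on C6 and the varied group on C9.

The right-hand side of each reaction is a single molecule with a five-membered ring of one nitrogen and four carbons, and it has no formal charges. Two bonds are new there, for both members: C8-C9 and C2-C6. C9-C6, a triple bond on the left-hand side, is a double bond on the right-hand side. The carbon-nitrogen double bond of the ylide is a single bond there. No bond drawn on the left-hand side is missing altogether on the right-hand side. C8 is drawn as a stereocentre in the product.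

The one group that changes is the one on C9, an atom whose bonds change. The trifluoromethyl member has a carbon with three fluorines there. The 2-pyridyl member has a pyridine ring, tied on through the ring carbon beside its nitrogen. On the left-hand side the group stands on the alkyne carbon; on the right-hand side it stands on a ring carbon, next to C8.

The four reaction energies are electronic energies, computed at B3LYP-D3(BJ)/def2-SVP; the structures of reactants and products were optimised once, in the gas phase, and both media use them; lower means further towards the negative; at 1.0 kcal/mol or less apart, two reaction energies are too close to call; one definition serves both members: right-hand side less left-hand side, taken between the separate, relaxed molecules of the two sides.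

In the gas phase the reaction energy of the trifluoromethyl member is -78.8 kcal/mol and that of the 2-pyridyl member -76.0 kcal/mol; the two differ by 2.8 kcal/mol, with the trifluoromethyl member the lower.

For the reaction energy in a conductor-like polarizable continuum model of toluene the calculation returns -76.8 kcal/mol for the trifluoromethyl member and -72.6 kcal/mol for the 2-pyridyl member; the two differ by 4.2 kcal/mol, with the trifluoromethyl member the lower.

The difference, the 2-pyridyl member's reaction energy less the trifluoromethyl member's, is what a formal exchange would cost or give: the 2-pyridyl member's reaction forwards together with the trifluoromethyl member's backwards.

The step from the gas phase to the conductor-like model of toluene changes the reaction energy of the trifluoromethyl member by +2.0 kcal/mol and that of the 2-pyridyl member by +3.4 kcal/mol; with its sign, the difference is +2.8 kcal/mol before and +4.2 kcal/mol after the change, 1.4 kcal/mol apart.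

From 374 reactions of this class 545 pairs were formed and counted: signs aside, the median is 2.3 kcal/mol for a reaction energy's shift and 0.4 kcal/mol for a difference's change, and 0.8 kcal/mol bounds the change in eight pairs out of ten; a lower member is named in the gas phase in 468 pairs; in the conductor-like model of toluene that member stays lower in 462, gives way in none, and the call is too close in 6; this pair was itself counted.

For one more pair from the class, take the difference in the conductor-like model of toluene to be its value in the gas phase: within 0.8 kcal/mol of that value eight times out of ten; the lower member stays the lower in 462 of 468 pairs that can be ranked; one reaction energy alone shifts by 2.3 kcal/mol in the median, at least double the 0.4 kcal/mol of a difference; what is measured is the change of medium, not the error of the continuum model.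

Held against that rule, this pair's difference changes by 1.4 kcal/mol, outside the rule's 0.8 kcal/mol; the trifluoromethyl member stays the lower member, in the gas phase and in the conductor-like model of toluene.

How often such an estimate holds was counted on some computed cases of the class; for further cases it may hold less often.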